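`C[CH:9]=[N+:2]=[N-:6].CCN(C)[C:1]#[N:3]>>CCN(C)[C:1]1=[N:3][N:6]=[N:2][C@H:9]1C`

`C[CH:9]=[N+:2]=[N-:6].CC(C)N(C)[C:1]#[N:3]>>CC(C)N(C)[C:1]1=[N:3][N:6]=[N:2][C@@H:9]1C`

As drawn, from left to right, either reaction is a 1,3-dipolar cycloaddition of a diazo compound to a cyano group.

The one change between the two drawings sits on a single nitrogen: the ethyl group of the ethyl member is an isopropyl group in the isopropyl member. Both members start from the same diazo compound, diazoethane, in which C9 is bound to N2 and N2 to the terminal N6; C9 carries a methyl group and one hydrogen. The partner in each is a cyanamide: a cyano group, C1 triple-bonded to N3, with C1 attached to an amine nitrogen that also carries a methyl group. That amine nitrogen bears the changed group, which therefore stands on the atom next to C1, and the amine nitrogen itself forms no new bond. In both members two new bonds form: C9-C1 and N6-N3. As drawn, no bond breaks. C9-N2 drops to a single bond, and C1-N3 goes from triple to double. The product in each is a five-membered ring of C1, N3, N6, N2 and C9, with double bonds at C1-N3 and N2-N6. C1 keeps the amine nitrogen with its groups; C9 bears the methyl group and the hydrogen, and the two products are drawn with opposite configuration at C9, though the hand drawn is arbitrary: each reaction gives both enantiomers.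

Both levels are asked on one set of geometries, optimised at B3LYP-D3(BJ)/def2-SVP; gaps of 1.0 kcal/mol or less are left uncalled; the barriers are told in electronic energy, in the gas phase; a barrier means, for both members, the height above the separated molecules.

The barriers at M06-2X/def2-TZVP are 20.9 kcal/mol for the ethyl member and 22.0 kcal/mol for the isopropyl member, a gap of 1.1 kcal/mol with the ethyl member as the lower.

At ωB97M-V/def2-TZVP the barrier is 18.9 kcal/mol for the ethyl member and 19.7 kcal/mol for the isopropyl member: 0.8 kcal/mol apart, and so too close to call.

From M06-2X/def2-TZVP to ωB97M-V/def2-TZVP the ethyl member's barrier moves by -2.0 kcal/mol and the isopropyl member's by -2.3 kcal/mol; the isopropyl member's barrier less the ethyl member's makes a gap of +1.1 kcal/mol before the change and of +0.8 kcal/mol after, a move of 0.3 kcal/mol.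

Across 47 counted pairs of 39 reactions in this class, by size, the median move is 1.3 kcal/mol for a barrier and 0.4 kcal/mol for a gap, and eight gaps of ten move by 1.2 kcal/mol or less; among the 37 pairs with a called gap at M06-2X/def2-TZVP the order is the same at ωB97M-V/def2-TZVP for 35, the other way round for none and too close to call for 2; this pair is one of those counted.

Turning to a further pair of the class, take the gap at M06-2X/def2-TZVP as the estimate of the gap at ωB97M-V/def2-TZVP, usually to within 1.2 kcal/mol; against a gap's 0.4 kcal/mol, a barrier's own median move is 1.3 kcal/mol: twice as much or more; none of these numbers says how accurate either level is.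

Here the gap moves by 0.3 kcal/mol and so lies within the 1.2 kcal/mol that eight of ten keep; and the order that is called at M06-2X/def2-TZVP cannot be called at ωB97M-V/def2-TZVP.

How often such an estimate holds was counted on some computed cases of the class; for further cases it may hold less often.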